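Which bonds have to be made and broken in `C[C:4]#[N+:2][O-:8].[CH2:6]=[S:9]>>C[C:4]1=[N:2][O:8][CH2:6][S:9]1`? As drawn, from left to right, this step is a 1,3-dipolar cycloaddition of a nitrile oxide to a thiocarbonyl group. You make two new bonds, C4-S9 and O8-C6, and no bond breaks outright. What stands on the left? One molecule is acetonitrile oxide, `C[C:4]#[N+:2][O-:8]`, with a methyl group on C4, a triple bond between C4 and N2, a formal positive charge on N2 and a formal negative charge on O8. Its partner is thioformaldehyde, `[CH2:6]=[S:9]`, where C6, a methylene end with two hydrogens, has a double bond to S9. And on the right? You find one molecule, `C[C:4]1=[N:2][O:8][CH2:6][S:9]1`, with no formal charges and a ring of five atoms: C4, N2, O8, C6 and S9. In that ring, C4-N2 drops to a double bond and S9-C6 drops to a single bond.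

Reaction energies are differences between the separate, relaxed molecules of the two sides; both levels are run on one set of geometries, from B3LYP-D3(BJ)/def2-SVP; all energies are electronic energies in the gas phase. At M06-2X/def2-TZVP this step's reaction energy is -47.8 kcal/mol; at ωB97M-V/def2-TZVP it is -50.2 kcal/mol: the reaction energy shifts by -2.4 kcal/mol. In this class, with 71 steps counted, the same change of level shifts the reaction energy by -3.2 kcal/mol in the median, by -4.5 kcal/mol to -2.2 kcal/mol in eight of ten; this step is among those counted and lies inside that span. For a further step of this class, take 3.2 kcal/mol off the value at M06-2X/def2-TZVP, and the result estimates its reaction energy at ωB97M-V/def2-TZVP, with a margin of 1.3 kcal/mol (how far the span above reaches from its median); it is the shift's spread that the margin measures: how near either level comes to the true value is another matter. For this step the rule yields -47.8 kcal/mol less 3.2 kcal/mol, that is -51.0 kcal/mol, against -50.2 kcal/mol at ωB97M-V/def2-TZVP; the difference, 0.8 kcal/mol, is inside the margin.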